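How high is the barrier in `CC[C:3]1=[C:6](C(C)(C)C)[O:9][C:2](=[O:8])[C:5]1=[O:10]>>CC[C:3]([C:6](C(C)(C)C)=[O:9])=[C:5]=[O:10].[C-:2]#[O+:8]`, and what does its transition state look like?

The forecaster pictured the ring coming apart around C2, which would leave with its own oxygen O8. The step drawn here, read from left to right, is a loss of carbon monoxide from a furan-2,3-dione to an alpha-oxoketene.

Let us go slowly through the drawing. The ring of the reactant has five atoms. C2 sits between O9 and C5 and carries O8 as its carbonyl oxygen. C5 carries O10, C3 bears the ethyl group, and C6 bears the tert-butyl group. C3 and C6 share the ring's double bond. Two ring bonds must break, O9-C2 and C2-C5, and both of them end at C2. On the product side, C2 and O8 have left as carbon monoxide, with C2-O8 rising from a double to a triple bond. C5-C3 rises to a double bond, which makes C5 the central carbon of the ketene. C3-C6 drops to a single bond, and O9-C6 rises to a double bond, the carbonyl of the ketone.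

Now follow the forecaster's reasoning from these structures. The forecaster reasoned that C2-C5 was the weaker of the two breaking bonds. It reasoned that cutting C2-C5 would yield the ketene at once. So it expected that bond to be clearly stretched at the transition state. The forecaster expected O9-C2 to stay loosened but largely intact at that point. The forecaster argued that opening the ring and the electronic push from O9 would keep the barrier in check. The forecaster concluded that the transition state would be central, with one bond partway gone and the other just starting to go.

Keep those expectations in mind as we turn to the calculation, taking the two breaking bonds one at a time. The calculation has O9-C2 measuring 1.38 Å at the reactant end of the path and then O9-C2 measuring 2.13 Å at the transition state. The forecast of 1.65 Å for O9-C2 is 0.48 Å shorter than the calculated value.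

Next comes the carbon-carbon bond, with C2-C5 measuring 1.55 Å at the reactant end of the path and then C2-C5 measuring 2.18 Å at the transition state. The forecast of 2.05 Å for C2-C5 is 0.13 Å shorter than the calculated value and counts as a hit.

Now to the energies, which is where your question began. What follows is electronic energy at B3LYP-D3(BJ)/def2-SVP in the gas phase wherever nothing else is named, with each barrier counted from the reactant at its lowest located minimum. For the whole step the calculation arrives at a reaction energy in electronic energy between the separate, relaxed molecules of the two sides at B3LYP-D3(BJ)/def2-SVP in the gas phase that comes to 21.8 kcal/mol. The height you asked about is a 35.5 kcal/mol barrier in electronic energy above the reactant at its lowest located minimum at B3LYP-D3(BJ)/def2-SVP in the gas phase. The blind forecast of 32.0 kcal/mol for the barrier in electronic energy above the reactant at its lowest located minimum at B3LYP-D3(BJ)/def2-SVP in the gas phase lies 3.5 kcal/mol under the calculated value.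

That leaves your second question, the look of the transition state. The path runs in one stage. By bond order is meant the Wiberg bond order in the IAO basis, by charge the IAO charge. The two breaking bonds carry a bond order of 0.21 for O9-C2 at the transition state and a bond order of 0.28 for C2-C5. The carbon framework and O9 show a bond order of 1.63 for O9-C6, a bond order of 1.46 for C5-C3 and a bond order of 1.17 for C3-C6. The departing fragment has a bond order of 2.41 for C2-O8, and the ketene end has a bond order of 1.98 for C5-O10.

The charges on the two carbons of the breaking C2-C5 bond are worth a look as well. The departing carbon goes from a charge of 0.47 e on C2 at the reactant end of the path to a charge of 0.24 e on C2 at the transition state. The ketene carbon goes from a charge of 0.29 e on C5 at the reactant end of the path to a charge of 0.43 e on C5 at the transition state.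

To place the saddle point on the path, compare each breaking bond with its own starting value. O9-C2 stands at 80% of its change in bond order, and C2-C5 stands at 68% of its change in bond order. The forecast that O9-C2 would stay largely intact and lag behind C2-C5 does not hold. On average the two breaking bonds stand at 74% of their change in bond order. The blind forecast that the transition state would be central does not hold: this is a late transition state.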